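`[H]/N=C(/C)[N:3](C)[CH2:2][CH3:6]`

Which bonds have to be made and broken here, and what becomes of C6-H2, C2-H2, C2-C6 and C2-N3? You read them from the reaction as drawn: `[H]/N=C(/C)[N:3](C)[CH2:2][CH3:6]>>[H]/N=C(C)\[N+:3](C)=[C-:2]\[H].[CH4:6]`. The steps of one class all share one pattern of changing bonds between the same elements; in this step a carbon-hydrogen bond forms, a carbon-carbon bond breaks, a carbon-hydrogen bond breaks and a carbon-nitrogen single bond becomes a double bond; the members are steps that start from one molecule, taken from two public data sets and computed anew. The class takes in which changing bonds share an atom and leaves out all else in a structure; in size the members go up to 10 non-hydrogen atoms. Now look at the one molecule you start from, `[H]/N=C(/C)[N:3](C)[CH2:2][CH3:6]`. An unlabelled carbon carries a methyl group, a double bond to a nitrogen with one hydrogen, and a single bond to N3. N3 bears a methyl group and an ethyl group. C2 is the methylene carbon of that ethyl group, holding H2 and one further hydrogen, and C6 is its methyl carbon. What happens at these atoms? C2-H2 breaks, C2-C6 breaks, and C6-H2 forms. The new bond gives C6 its fourth hydrogen, and C6 ends up in methane, `[CH4:6]`. What is new in the other product, `[H]/[C-:2]=[N+:3](C)/C(C)=N\[H]`? C2-N3 rises to a double bond. C2 now bears one hydrogen and a formal negative charge, and N3 bears a formal positive charge. And at the saddle point? There the three atoms C2, H2 and C6 form a ring, and N3 lies outside it. Both barriers count from the minimum at the reactant end of the path, at B3LYP-D3(BJ)/def2-SVP in the gas phase, with geometries and harmonic frequencies of that level; in this class one molecule passes through the saddle point. The energy that vibrations keep at absolute zero, the zero-point energy, differs between starting point and saddle point: that difference is added to the electronic barrier. With zero-point energy the barrier of this step reads 73.7 kcal/mol, in electronic energy 79.1 kcal/mol: they differ by the correction, -5.4 kcal/mol. Among 89 steps of this class the correction runs from -5.6 kcal/mol to -4.2 kcal/mol in four cases of five, with -5.0 kcal/mol as its median; the step told here lies inside that range. With 5.0 kcal/mol taken off, the electronic barrier met the barrier with zero-point energy within 0.8 kcal/mol in at least four of five counted steps; the same serves for a further step of the class. Here: 74.1 kcal/mol with the median correction, 73.7 kcal/mol by the calculation: 0.4 kcal/mol apart, inside the margin.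

How often such an estimate holds was counted on some computed cases of the class; for further cases it may hold less often.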